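Bonds to break, read off the drawn step `CCC[C:2]1=[C:3](C(F)(F)F)[N:4](C)[C:6](=[O:9])[C:1]1=O>>CCC[C:2](/[C:3](C(F)(F)F)=[N:4]/C)=[C:1]=O.[C-:6]#[O+:9]`: N4-C6 and C6-C1. Bonds to make: none between atoms that stood apart in the drawing. The changes among the atoms that stay joined: N4-C3 rises to a double bond, C1-C2 rises to a double bond, C6-O9 rises to a triple bond, C2-C3 drops to a single bond.

The step drawn here, read from left to right, is a loss of carbon monoxide from a pyrrole-2,3-dione to an imidoylketene.

Keeping the structures straight for later. The reactant `CCC[C:2]1=[C:3](C(F)(F)F)[N:4](C)[C:6](=[O:9])[C:1]1=O` is a five-membered ring. Going round it, C1 carries a carbonyl oxygen, C2 the propyl group, C3 the trifluoromethyl group, N4 the methyl group, and C6 carries O9. The two carbonyl carbons C1 and C6 stand side by side in the ring, and only C6 leaves. Both breaking bonds end at C6, so C6 is the atom to keep an eye on. Cutting N4-C6 and C6-C1 takes C6 and O9 out as `[C-]#[O+]`. The remaining atoms make up the open chain `CCC[C:2](=[C:1]=O)/[C:3](=[N:4]/C)C(F)(F)F`: C1 keeps its oxygen and becomes the central carbon of the ketene, with C2 as its other carbon, while C3 and N4 share the new carbon-nitrogen double bond. The propyl group stays on C2, the trifluoromethyl group on C3 and the methyl group on N4.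

Now the path. The path runs in one stage. Conventions for all that comes next: the level is B3LYP-D3(BJ)/def2-SVP in the gas phase, the energies are given in electronic energy and a barrier is counted from the minimum at the reactant end of the path, unless something else is named. The bond orders are of Wiberg's kind, in the IAO basis and the charges are IAO charges.

The bonds to watch are N4-C6 and C6-C1. Once 2% of the stretch of the path in which the bonds change lies behind, the electronic energy at B3LYP-D3(BJ)/def2-SVP in the gas phase has come to 10.9 kcal/mol above the minimum at the reactant end of the path; N4-C6 measures 1.42 Å (bond order 1.09), C6-C1 measures 1.71 Å (0.79).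

Where does the transition state lie? The transition state comes at 57% of the stretch of the path in which the bonds change.

What do N4-C6 and C6-C1 measure at that point? Once 57% of the stretch of the path in which the bonds change lies behind, the electronic energy at B3LYP-D3(BJ)/def2-SVP in the gas phase has come to 50.9 kcal/mol above the minimum at the reactant end of the path; N4-C6 measures 2.13 Å (bond order 0.29), C6-C1 measures 2.29 Å (0.22).

How high is the climb to it? The climb comes out as a barrier that comes to 50.9 kcal/mol above the minimum at the reactant end of the path, in electronic energy at B3LYP-D3(BJ)/def2-SVP in the gas phase. Beside it stands a barrier that comes to 48.7 kcal/mol above the minimum at the reactant end of the path, in electronic energy at ωB97M-V/def2-TZVP//B3LYP-D3(BJ)/def2-SVP in the gas phase.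

How far have the two breaking bonds changed in bond order at the transition state? The two breaking bonds have made 75% of their change in bond order at the transition state, on average: by that measure (under 40% early, over 60% late) it is late; where it lies on the way, in per cent of the stretch, is another measure.

Then N4-C6 and C6-C1 once more, near the close of the stretch. Once 99% of the stretch of the path in which the bonds change lies behind, the electronic energy at B3LYP-D3(BJ)/def2-SVP in the gas phase has come to 46.7 kcal/mol above the minimum at the reactant end of the path; N4-C6 measures 2.52 Å (bond order 0.11), C6-C1 measures 2.79 Å (0.03).

From the point at 99% of that stretch the energy has 5.1 kcal/mol yet to fall to the minimum at the product end of the path. The calculation gives a reaction energy of 41.6 kcal/mol between the minima at the two ends of the path, in electronic energy at B3LYP-D3(BJ)/def2-SVP in the gas phase. On the same geometries the more reliable ωB97M-V/def2-TZVP gives this step a reaction energy of +32.8 kcal/mol.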